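We begin with what sits on the reacting atoms: `C[C:2](C)=[CH:3][CH:7]=[O:6].C1CO[CH:1]=[CH:5]C1>>C[C:2]1(C)[CH:3]=[CH:7][O:6][C@H:1]2OCCC[C@@H:5]12`. C2 carries two methyl groups, and C3 and C7 each carry one hydrogen. O6 is the carbonyl oxygen on C7. In the ring partner, the ring oxygen sits on C1 and a methylene group sits on C5.

As drawn, from left to right, this step is a hetero-Diels-Alder reaction of a heterodiene with an alkene.

Two bonds form, C2-C5 and O6-C1. C3-C7 rises to a double bond, while C2-C3, C7-O6 and C5-C1 each drop to a single bond. At the transition state the reacting atoms form a ring of six atoms, and the arrangement is endo.

How hard should this be? The forecaster reasoned that the two methyl groups on C2 should hinder the C2-C5 bond at a quaternary centre. It thought that the ring of the alkene partner should add torsional cost at the fused junction. The forecaster concluded that the barrier should lie somewhat above that of an unhindered pair of partners. For the overall energy, the forecaster reasoned that trading two pi bonds for two sigma bonds should release energy. It reasoned that the quaternary carbon, the lost conjugation and the fused rings should take part of that gain back.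

Now for energies: here the level is ωB97M-V/def2-TZVP//B3LYP-D3(BJ)/def2-SVP in the gas phase, energies are told in electronic energy and a barrier is measured from the separated molecules, save where something else is named. The calculation gives a barrier that comes to 26.5 kcal/mol above the separated molecules, in electronic energy at ωB97M-V/def2-TZVP//B3LYP-D3(BJ)/def2-SVP in the gas phase. The blind forecast of 24.0 kcal/mol for the barrier in electronic energy above the separated molecules at ωB97M-V/def2-TZVP//B3LYP-D3(BJ)/def2-SVP in the gas phase proved 2.5 kcal/mol too low.

Let us walk through the kinds of energy. With zero-point energy we have a barrier that comes to 28.2 kcal/mol above the separated molecules, in electronic energy with zero-point energy at ωB97M-V/def2-TZVP//B3LYP-D3(BJ)/def2-SVP in the gas phase. Enthalpy brings a barrier that comes to 27.2 kcal/mol above the separated molecules, in enthalpy at ωB97M-V/def2-TZVP//B3LYP-D3(BJ)/def2-SVP in the gas phase. Free energy comes next, and we write down a barrier that comes to 42.4 kcal/mol above the separated molecules, in free energy (harmonic, 1 atm) at ωB97M-V/def2-TZVP//B3LYP-D3(BJ)/def2-SVP in the gas phase.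

The treatment of low modes after Grimme gives each vibration an entropy between that of a harmonic oscillator and that of a free rotor, the closer to the rotor the softer the vibration, while zero-point energy and enthalpy stay harmonic. That treatment yields a barrier that comes to 42.6 kcal/mol above the separated molecules, in free energy (low modes after Grimme, 1 atm) at ωB97M-V/def2-TZVP//B3LYP-D3(BJ)/def2-SVP in the gas phase.

Then we change the standard state. The harmonic treatment now stands at a barrier that comes to 40.5 kcal/mol above the separated molecules, in free energy (harmonic, 1 M) at ωB97M-V/def2-TZVP//B3LYP-D3(BJ)/def2-SVP in the gas phase. The low-mode treatment stands at a barrier that comes to 40.7 kcal/mol above the separated molecules, in free energy (low modes after Grimme, 1 M) at ωB97M-V/def2-TZVP//B3LYP-D3(BJ)/def2-SVP in the gas phase.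

From where do we count? The two partners also form a complex, and from that minimum we find a barrier that comes to 31.5 kcal/mol above the complex of the two partners, in electronic energy at ωB97M-V/def2-TZVP//B3LYP-D3(BJ)/def2-SVP in the gas phase. The same zero in free energy yields a barrier that comes to 36.7 kcal/mol above the complex of the two partners, in free energy (harmonic, 1 M) at ωB97M-V/def2-TZVP//B3LYP-D3(BJ)/def2-SVP in the gas phase. Counted from the complex of the two partners the barrier in electronic energy at B3LYP-D3(BJ)/def2-SVP in the gas phase is 6.6 kcal/mol higher than counted from the separated molecules. The depth of the complex is no sharp number here: in a double-zeta basis close partners borrow each other's basis functions, and that lowers both the complex and the transition state by a few kcal/mol against the separated molecules.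

Where does the step lead? The path ends on a -20.8 kcal/mol reaction energy between the minima at the two ends of the path, in electronic energy at B3LYP-D3(BJ)/def2-SVP in the gas phase. We also have a -25.7 kcal/mol reaction energy between the minima at the two ends of the path, in electronic energy at ωB97M-V/def2-TZVP//B3LYP-D3(BJ)/def2-SVP in the gas phase. We then write a -30.7 kcal/mol reaction energy between the separate, relaxed molecules of the two sides, in electronic energy at ωB97M-V/def2-TZVP//B3LYP-D3(BJ)/def2-SVP in the gas phase. The blind forecast of -18.0 kcal/mol for the reaction energy in electronic energy between the separate, relaxed molecules of the two sides at ωB97M-V/def2-TZVP//B3LYP-D3(BJ)/def2-SVP in the gas phase proved 12.7 kcal/mol too high.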